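What could the forecaster see? It had the drawn reaction in front of it: `C=[C:6]1C[CH:7]=[CH:9][N:3]=[N:1]1>>C=[C:6]1C[CH:7]1[CH:9]=[N+:3]=[N-:1]`. Energies and distances lay out of its sight.

Read the drawing atom by atom. C6 carries an exocyclic methylene group and sits in a six-membered ring with N1, N3, C9, C7 and one ring methylene carbon. C6-N1 breaks and C6-C7 forms, so a three-membered ring closes from C6, C7 and that methylene carbon. C9-C7 drops to a single bond, C9-N3 rises to a double bond, and the two nitrogens leave the ring as a diazo group on C9.

What has to be known is the cost of this change and the look of the structure at the top of the climb. The forecaster reasoned that a conjugated ring would give way to a three-membered ring and a diazo group. It concluded that the step should be clearly uphill. The forecaster inferred that the transition state should lie late and look like the product. It reasoned, mistakenly, that the methylene group would ease the radical character building at C6 as C6-N1 stretched; a radical there would be vinylic, at right angles to the exocyclic π bond and not delocalised by it. It expected the barrier to stay short of prohibitive, and it thought that the lost conjugation would still exact its price. The forecaster pictured a biradicaloid transition state with both partial bonds long. It expected C6-N1 to be slightly shorter than C6-C7 at that point.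

How high is the climb? Energies are given in electronic energy at ωB97M-V/def2-TZVP//B3LYP-D3(BJ)/def2-SVP in the gas phase, unless something else is named, and a barrier is counted from the minimum at the reactant end of the path. The barrier in electronic energy above the minimum at the reactant end of the path in the gas phase, always with the saddle point and the minima on both sides as optimised at B3LYP-D3(BJ)/def2-SVP, comes to 67.5 kcal/mol at B3LYP-D3(BJ)/def2-SVP, 71.1 kcal/mol at M06-2X/def2-TZVP and 72.6 kcal/mol at ωB97M-V/def2-TZVP. The blind forecast of 38.0 kcal/mol for the barrier in electronic energy above the minimum at the reactant end of the path at ωB97M-V/def2-TZVP//B3LYP-D3(BJ)/def2-SVP in the gas phase came out 34.6 kcal/mol too low.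

What does the step cost from end to end? The calculation arrives at a reaction energy in electronic energy between the minima at the two ends of the path at ωB97M-V/def2-TZVP//B3LYP-D3(BJ)/def2-SVP in the gas phase that comes to 26.3 kcal/mol.

How many stages does the path have? The path runs in one stage, and the optimised structure has a single imaginary frequency of 677i cm-1.

Now the geometry, bond by bond. Where does the new carbon-carbon bond stand? The computed path has C6-C7 measuring 1.47 Å at the product end of the path and C6-C7 measuring 1.68 Å at the transition state. The forecast of 2.05 Å for C6-C7 came out 0.37 Å too long.

What about the bond that has to go? The geometry gives C6-N1 measuring 1.43 Å at the reactant end of the path and C6-N1 measuring 2.02 Å at the transition state. The forecast of 1.95 Å for C6-N1 came out 0.07 Å too short, which counts as a hit.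

Lengths are one yardstick, and a careful reader will ask for a second. Charges are IAO charges and bond orders are Wiberg bond orders in the IAO basis, at B3LYP-D3(BJ)/def2-SVP. How far have the two bonds come? C6-C7 has made 68% of its change in bond order at the transition state, and C6-N1 has made 56% of its change in bond order. The two forming and breaking bonds have made 62% of their change in bond order on average. The computed path also has a synchronicity of 0.90 at the transition state.

What of the chain from C7 to N1? The optimised structure has C9-C7 with a bond order of 1.26 at the transition state, C9-N3 with a bond order of 1.32 and N1-N3 with a bond order of 2.02.

Does the charge at the central carbon move? At C6 the calculation pairs C6 with a charge of 0.08 e at the reactant end of the path with C6 with a charge of -0.02 e at the transition state.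

What moves in the imaginary mode? Of the stretching of the two forming and breaking bonds in the imaginary mode, C6-C7 makes up 47%; of the stretching of the two forming and breaking bonds in the imaginary mode, C6-N1 makes up 53%.

One question remains, the position along the path. The blind forecast that the transition state would be late holds: the transition state is late.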